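Take this step, `C1C[C:6](=[CH2:9])[C:5]1=[CH2:3].c1coc([CH:7]=[O:4])n1>>c1coc([C@@H:7]2[CH2:3][C:5]3=[C:6](CC3)[CH2:9][O:4]2)n1`, and start with the bonds to be made: C3-C7 forms and C9-O4 forms. What about the bonds already there? C3-C5 drops to a single bond, C6-C9 drops to a single bond and C7-O4 drops to a single bond, while C5-C6 rises to a double bond. Where do you find these atoms in the drawing? C3 and C9 are the two methylene ends on the four-membered ring, and C5 and C6 are the neighbouring ring carbons that carry them. C7 is the aldehyde carbon, O4 is its oxygen, and C7 also carries the five-membered ring with oxygen and nitrogen. In the product, C7, C3, C5, C6, C9 and O4 make up a six-membered ring, fused to the four-membered ring at C5-C6. The step drawn here, read from left to right, is a hetero-Diels-Alder reaction of a diene with a heterodienophile.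

At the saddle point of this step the reacting atoms form a ring of six atoms, and the shape is endo. That saddle point and the minima on both sides were optimised at B3LYP-D3(BJ)/def2-SVP in the gas phase; every other level you meet here is a single point on those geometries. What is open, then? How high is the barrier at each level, and how far apart do the levels stand for this one saddle point?

One convention for everything that comes: unless something else is named, an energy here is an electronic energy at B3LYP-D3(BJ)/def2-SVP in the gas phase and a barrier is counted from the separated molecules. Change the basis set alone, and with B3LYP-D3(BJ)/def2-SVP as the reference, B3LYP-D3(BJ)/def2-TZVP//B3LYP-D3(BJ)/def2-SVP gives a barrier, counted from the separated molecules, that is 4.1 kcal/mol higher, in electronic energy in the gas phase. Change the functional alone, and with B3LYP-D3(BJ)/def2-SVP as the reference, ωB97X-D/def2-SVP//B3LYP-D3(BJ)/def2-SVP gives a barrier, counted from the separated molecules, that is 2.7 kcal/mol higher, in electronic energy in the gas phase. Change both, and with B3LYP-D3(BJ)/def2-SVP as the reference, ωB97X-D/def2-TZVP//B3LYP-D3(BJ)/def2-SVP gives a barrier, counted from the separated molecules, that is 6.3 kcal/mol higher, in electronic energy in the gas phase.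

Now the barriers themselves, in the same order: keeping the structures of the saddle point and of the minima on both sides as B3LYP-D3(BJ)/def2-SVP gave them, the barrier in electronic energy above the separated molecules in the gas phase is 16.3 kcal/mol at B3LYP-D3(BJ)/def2-SVP, 20.4 kcal/mol at B3LYP-D3(BJ)/def2-TZVP, 19.0 kcal/mol at ωB97X-D/def2-SVP and 22.6 kcal/mol at ωB97X-D/def2-TZVP.

What about the two ends of the path? The geometry's own level has a -22.0 kcal/mol reaction energy at B3LYP-D3(BJ)/def2-SVP in the gas phase, in electronic energy, between the separate, relaxed molecules of the two sides. The change of basis set alone brings a -14.9 kcal/mol reaction energy at B3LYP-D3(BJ)/def2-TZVP//B3LYP-D3(BJ)/def2-SVP in the gas phase, in electronic energy, between the separate, relaxed molecules of the two sides. The change of functional alone brings a -28.5 kcal/mol reaction energy at ωB97X-D/def2-SVP//B3LYP-D3(BJ)/def2-SVP in the gas phase, in electronic energy, between the separate, relaxed molecules of the two sides. With both changed, you have a -22.0 kcal/mol reaction energy at ωB97X-D/def2-TZVP//B3LYP-D3(BJ)/def2-SVP in the gas phase, in electronic energy, between the separate, relaxed molecules of the two sides.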